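The bonds that have to be made and broken stand on the named atoms of this reaction: `C[C@H]1[CH2:6][C@H:2]1[CH2:1][CH:4]=[O:9]>>CC1[CH:6]=[CH:2]1.[OH:9][CH:4]=[CH2:1]`. The bonds that change in this step: a hydrogen-oxygen bond forms, a carbon-carbon bond breaks, a carbon-hydrogen bond breaks, two carbon-carbon single bonds become double bonds and a carbon-oxygen double bond becomes a single bond; the members of its class, steps that start from one molecule, drawn from two public data sets and recomputed here, share this pattern. Membership goes by the changing bonds and by which of them share an atom, not by what else the molecule bears; the largest member has 10 non-hydrogen atoms.

O9-H6 is the bond to make; C6-H6 and C2-C1 are the bonds to break. The reactant is a cyclopropane with a methyl group on one ring carbon and a two-carbon aldehyde chain on a neighbouring ring carbon, and both of these ring carbons are drawn with a defined configuration. C6 is the ring methylene, and H6 is one of its two hydrogens. C2 bears one hydrogen and the chain carbon C1. C1 is a methylene joined to C2 and to C4, the aldehyde carbon, which bears one hydrogen and the doubly bonded oxygen O9. The one molecule splits into two. In the first product, a methylcyclopropene, C6-C2 rises to a double bond inside the three-membered ring, and C6 and C2 each bear one hydrogen. In the second, vinyl alcohol, C1-C4 rises to a double bond and C4-O9 drops to a single bond, with the former H6 now on O9 and a methylene end at C1. At the saddle point the reacting atoms O9, H6, C6, C2, C1 and C4 form a ring of six atoms.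

Gas phase, electronic energies, barriers from the minimum at the reactant end of the path; the geometries come from B3LYP-D3(BJ)/def2-SVP. 72.8 kcal/mol at M06-2X/def2-TZVP, 75.7 kcal/mol at ωB97M-V/def2-TZVP: this step's barrier moves by +2.9 kcal/mol between the two. Among the 32 steps of its class computed alike the median move is +2.1 kcal/mol; between +1.1 kcal/mol and +2.7 kcal/mol lie eight of ten: this step lies over the upper end of that span. For a next step computed alike expect the barrier at ωB97M-V/def2-TZVP within 1.0 kcal/mol of its barrier at M06-2X/def2-TZVP plus the class's median: the sum lay that near in eight of ten or more of the steps counted. If nothing is added, this step's barrier at M06-2X/def2-TZVP is 2.9 kcal/mol off the one at ωB97M-V/def2-TZVP; adding the median gives 74.9 kcal/mol and leaves 0.8 kcal/mol: within the allowance; that allowance is the span's longer side from the median: a step can lie beyond the end nearer the median and within the allowance. This step belongs to the 32 steps counted.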